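Student: How does the hydroxyl group get from the three-membered ring onto the cumulated carbon, and how high is the barrier for it?

Let us read the drawn structures before anything else. The reactant is `C=[C:1]=[N:8][CH:6]1[CH2:3][CH:4]1[OH:2]`. C1 is the middle carbon of a cumulated unit: a terminal methylene group on one side, N8 on the other. N8 is bonded to C6, and C6 is a member of a three-membered carbon ring whose other members are C3, a methylene carbon, and C4, which carries the hydroxyl oxygen O2. The product is `C=[C:1](/[N:8]=[CH:6]\[CH:4]=[CH2:3])[OH:2]`. There O2 sits on C1, the small ring is gone, and an open chain runs from C1 over N8, C6 and C4 to C3.

Setting the two drawings side by side gives the list of changes. C1-O2 forms. C6-C3 breaks, which opens the ring. C4-O2 breaks, so the oxygen changes its carbon partner while keeping its hydrogen. C1-N8 drops to a single bond, C6-N8 rises to a double bond, and C4-C3 rises to a double bond. The six atoms C1, N8, C6, C3, C4 and O2 make up one ring of reacting atoms at the transition state.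

What would one expect from the structures alone? The forecaster reasoned that the middle carbon of the cumulated unit should readily accept a lone pair of the oxygen, so the approach of O2 to C1 was expected to be the most advanced change. It reasoned that charge building on N8 would be passed on to C6 and would then push the ring bond apart. The forming bond was therefore expected to be further along than the ring cleavage. For the geometry, the forecaster pictured a partly made C1-O2 contact, and it expected the C6-C3 separation to be somewhat greater than that. For the barrier, the forecaster argued that a demanding transfer with two single bonds partly broken should cost energy, but that opening the small ring and the reactivity of the cumulated carbon should help.

Now the saddle point itself. The calculation gives lengths of 1.94 Å for C1-O2 and 2.24 Å for C6-C3 and 1.53 Å for C4-O2 at the transition state. On the forming bond: the forecast of 1.95 Å for C1-O2 is 0.01 Å longer than the calculated value and counts as a hit. On the ring bond: the forecast of 2.05 Å for C6-C3 is 0.19 Å shorter than the calculated value.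

How far has each bond changed there? A word on terms: by bond order is meant the Wiberg bond order in the IAO basis, by charge the IAO charge, at B3LYP-D3(BJ)/def2-SVP on the data set's geometries. The calculation finds that C1-O2 stands at 37% of its change in bond order at the transition state, that C6-C3 stands at 57% of its change in bond order, and that C4-O2 stands at 25% of its change in bond order. On the forming bond and the ring bond: the blind forecast that C1-O2 would be further along than C6-C3 at the transition state does not hold: at the transition state, C1-O2 is less advanced than C6-C3. On the two breaking bonds: at the transition state, C4-O2 is less advanced than C6-C3, and the bond order of C6-C3 at the transition state, 0.41, is smaller than that of C4-O2, 0.77. Where does the charge sit in the opening ring? The calculation gives C3 with a charge of -0.52 e at the transition state and C6 with a charge of 0.01 e. On the whole set of changes: the three forming and breaking bonds have made 40% of their change in bond order on average, and this is an early transition state.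

That leaves your second question, the energies. The convention for them: the level is B3LYP-D3/TZVP in the gas phase and the energies are given in electronic energy, unless something else is named; a barrier is counted from the reactant as the data set optimised it on its own. The energies are the RGD1 data set's own, at B3LYP-D3/TZVP; the set assigned the saddle point to this reaction with a trained classifier and reports no path followed from it at a DFT level; bond orders and charges are ours, at B3LYP-D3(BJ)/def2-SVP on the data set's geometries. The calculation gives a barrier in electronic energy at B3LYP-D3/TZVP in the gas phase (above the reactant as the data set optimised it on its own) that comes to 52.4 kcal/mol. On this height: the blind forecast of 28.0 kcal/mol for the barrier in electronic energy at B3LYP-D3/TZVP in the gas phase (above the reactant as the data set optimised it on its own) lies 24.4 kcal/mol under the calculated value. For the two sides against each other the calculation gives a reaction energy in electronic energy at B3LYP-D3/TZVP in the gas phase (between the molecules of the two sides, each as the data set optimised it on its own) that comes to -21.3 kcal/mol. For the way back it gives a reverse barrier in electronic energy at B3LYP-D3/TZVP in the gas phase (above the product as the data set optimised it on its own) that comes to 73.7 kcal/mol.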